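`C[C@@H](N)C(=O)Nc1nc([C:3](C)=[O:4])c(-c2cncc(N)c2)s1.[RuH2:1]<-1<-2(<-[NH:6](CC[P]2(C(C)C)C(C)C)CC[P]1(C(C)C)C(C)C)<-[C-]#[O+]`

The organic partner is a ketone whose carbonyl carbon C3 carries a methyl group and O4 and is bound directly to a thiazole ring. The ring carbon next to that position bears an aminopyridyl group, and the ring carbon between nitrogen and sulfur bears the nitrogen of an alanyl amide. The reaction partner is a ruthenium hydride, and the step reads as follows: `C[C@@H](N)C(=O)Nc1nc([C:3](C)=[O:4])c(-c2cncc(N)c2)s1.[RuH2:1]<-1<-2(<-[NH:6](CC[P]2(C(C)C)C(C)C)CC[P]1(C(C)C)C(C)C)<-[C-]#[O+]>>C[C@@H](N)C(=O)Nc1nc([C@H:3](C)[O-:4])c(-c2cncc(N)c2)s1.[RuH+:1]<-1<-2(<-[P](C(C)C)(CC[NH:6]2CC[P]1(C(C)C)C(C)C)C(C)C)<-[C-]#[O+]`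

As drawn, the step is a hydride transfer from ruthenium to a carbonyl carbon, which gives an ion pair. In the drawing C3-H1 forms, and Ru1-H1 breaks. Both geometries and energies rest on OrbMol v2, a neural network potential.

Turning to the metal, the ligands of Ru1 at the start include carbon monoxide and an amine pincer with two diisopropylphosphino arms. Besides H1, Ru1 carries a second hydride, and N6 of the pincer carries H6. In the drawing of the end, O4 has a negative charge, Ru1 has a positive charge, and C3 has become a stereocentre. The amide, the pyridine ring and both free amino groups appear unaltered on each side of the drawing, as do the isopropyl groups on the phosphorus arms.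

The drawing leaves several matters open. Do the partners begin apart or already together? How far has H1 travelled at the top of the barrier, and has O4 already met H6 there? Where do H1 and H6 come to rest, and do the ions separate? What does the passage require in energy?

At the start the two drawn molecules form one complex. C3-H1 reads 1.61 Å at the top of the barrier, while Ru1-H1 is 1.76 Å at the top of the barrier. At the top of the barrier the angle Ru1-H1-C3 comes to 143°. At the top of the barrier O4-C3 stands at 1.25 Å, and Ru1-N6 is 2.18 Å at the top of the barrier. On the nitrogen side of the complex, O4···H6 is 1.78 Å at the top of the barrier, and N6-H6 is 1.03 Å at the top of the barrier. The angle N6-H6-O4 measures 159° at the top of the barrier.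

At the end H6 is still on N6 and holds O4, and the two ions lie together as a pair. At the end H1 still bridges to Ru1, though no bond is drawn. No bond lengths are given for the start and the end, as too few were checked.

The energies come next, and their origin needs stating first. OrbMol v2 approximates ωB97M-V/def2-TZVPD; a small network trained at that level on similar steps corrected its electronic energies. Electronic energies contain no zero-point energy, while a hydrogen moves in this step. Numbers mean gas-phase electronic energy, measured from the first minimum. The path from the complex to the ion pair crosses a saddle point 12.3 kcal/mol above the start. Just one starting arrangement and conformer of the partners was followed. The end lies 7.0 kcal/mol above the start.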